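`O=c1o[cH:6][c:4](C(F)(F)F)[cH:2][cH:7]1.c1coc([C:3]#[CH:8])c1>>O=C1O[C@H:6]2[C:4](C(F)(F)F)=[CH:2][C@@H:7]1[CH:8]=[C:3]2c1ccco1`

`O=c1o[cH:6][c:4](C(F)(F)F)[cH:2][cH:7]1.[CH:8]#[CH:3]>>O=C1O[C@@H:6]2[C:4](C(F)(F)F)=[CH:2][C@H:7]1[CH:8]=[CH:3]2`

Each of the two reactions drawn here, read from left to right, is a Diels-Alder reaction of a 2-pyrone with an alkyne.

Same in both: the pyrone partner. It is a six-membered lactone ring carrying a trifluoromethyl group. Going round the ring from the carbonyl carbon: ring oxygen, C6, C4, C2, C7, then back to the carbonyl carbon. C4 holds the trifluoromethyl group, and C6, C2 and C7 each hold a hydrogen. The reacting ends of the pyrone are C6, bonded to the ring oxygen, and C7, bonded to the carbonyl carbon.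

The other partner is an alkyne with the triple bond C3-C8. Two bonds form in both reactions: C7-C8 and C6-C3. None breaks as drawn. In the drawn product, C2-C4 rises to a double bond, while C7-C2 and C4-C6 each drop to a single bond. C8-C3 is triple in the alkyne and double in the product.

The one change is the group on C3. The 2-furyl member has a furan ring there, attached through the furan carbon next to its oxygen. The hydrogen member has a plain hydrogen there, and its alkyne is acetylene. The varied group sits directly on an atom that gains a bond. C8 carries a hydrogen in both members.

Each product is a bicyclic lactone with C6 and C7 as bridgeheads. Three two-atom bridges link them: the lactone oxygen and carbonyl carbon, C4=C2, and C3=C8. The trifluoromethyl group stays on C4, and the 2-furyl member's product keeps its furan ring on C3.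

Which barrier is the lower is said only for gaps over 1.0 kcal/mol; a barrier means, for both members, the height above the separated molecules; each structure is the one optimised at B3LYP-D3(BJ)/def2-SVP, whatever the level of its energy; the kind of energy and the medium stay the same throughout: electronic energy, in the gas phase.

At B3LYP-D3(BJ)/def2-SVP the barrier is 15.9 kcal/mol for the 2-furyl member and 18.4 kcal/mol for the hydrogen member, a gap of 2.5 kcal/mol with the 2-furyl member as the lower.

For the 2-furyl member the barrier at B3LYP-D3(BJ)/def2-TZVP is 20.4 kcal/mol, for the hydrogen member it is 21.5 kcal/mol; the 2-furyl member's is the lower by 1.1 kcal/mol.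

The 2-furyl member's barrier moves by +4.5 kcal/mol from B3LYP-D3(BJ)/def2-SVP to B3LYP-D3(BJ)/def2-TZVP, the hydrogen member's by +3.1 kcal/mol: the gap (the hydrogen member's barrier less the 2-furyl member's) goes from +2.5 kcal/mol to +1.1 kcal/mol and so moves by 1.4 kcal/mol.

Across 533 counted pairs of 315 reactions in this class, a gap moves by 0.5 kcal/mol in the median where a barrier moves by 3.7 kcal/mol (sizes alone), and by 1.0 kcal/mol or less in eight pairs of ten; the order that is called at B3LYP-D3(BJ)/def2-SVP, in 344 pairs, stands at B3LYP-D3(BJ)/def2-TZVP in 296, is turned round in none and is too close to call in 48; this pair is among those counted.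

Turning to a further pair of the class, the gap at B3LYP-D3(BJ)/def2-TZVP is estimated as the gap at B3LYP-D3(BJ)/def2-SVP, plus or minus 1.0 kcal/mol in eight cases of ten; against a gap's 0.5 kcal/mol, a barrier's own median move is 3.7 kcal/mol: twice as much or more; these numbers are on the change of level alone, not on how true either level is.

For this pair the gap's move is 1.4 kcal/mol: beyond the 1.0 kcal/mol of eight in ten; the order of the two holds, with the 2-furyl member the lower at B3LYP-D3(BJ)/def2-SVP as at B3LYP-D3(BJ)/def2-TZVP.

How often such an estimate holds was counted on some computed cases of the class; for further cases it may hold less often.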